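`C/[CH:6]=[CH:4]/[CH:7]=[CH:8]\[C:3](Cc1ccccc1)=[C:9]=O`

Read the open chain from its methyl end. A methyl group sits on C6, and C6 is doubly bonded to C4. C4 is singly bonded to C7, C7 is doubly bonded to C8, and C8 is singly bonded to C3. The double bond between C7 and C8 is drawn cis, with C4 and C3 on the same side. C3 carries a benzyl group and is doubly bonded to C9, and C9 is also doubly bonded to oxygen. The reacting ends are thus C6, with its methyl group and one hydrogen, and C9, with its oxygen and no further substituent. The step as drawn is `C/[CH:6]=[CH:4]/[CH:7]=[CH:8]\[C:3](Cc1ccccc1)=[C:9]=O>>C[C@H:6]1[CH:4]=[CH:7][CH:8]=[C:3](Cc2ccccc2)[C:9]1=O`.

The step drawn here, read from left to right, is a six-electron ring closure of a dienylketene to a cyclohexa-2,4-dienone.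

The ring of the product has six atoms. It runs through C6, C4, C7, C8, C3 and C9. C9-C6 forms as the new bond. C3-C8 rises to a double bond and C7-C4 rises to a double bond. C9-C3 drops to a single bond, C8-C7 drops to a single bond and C4-C6 drops to a single bond. In the product C6 is a stereocentre bearing the methyl group, C9 is a ring carbonyl carbon, and C3 still carries the benzyl group.

What follows is electronic energy at B3LYP-D3(BJ)/def2-SVP in the gas phase wherever nothing else is named, with each barrier counted from the minimum at the reactant end of the path. The bond orders are of Wiberg's kind, in the IAO basis.

What is the distance C9-C6 at the opening of the stretch, and what is the energy there? At 3% of the stretch of the path in which the bonds change the electronic energy at B3LYP-D3(BJ)/def2-SVP in the gas phase is 2.7 kcal/mol above the minimum at the reactant end of the path, with C9-C6 at 2.57 Å (bond order 0.07).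

The path has a single stage. Where does the transition state lie? The transition state lies at 40% of the stretch of the path in which the bonds change.

How far has the bond change come there? Judged by how far the bond change has come at the transition state, 26% (under 40% early, over 60% late), the transition state is early; the per cent of the stretch says where it lies on the way, which is another measure.

How high is the barrier to the new bond C9-C6? The calculation finds a barrier of 5.4 kcal/mol in electronic energy above the minimum at the reactant end of the path at B3LYP-D3(BJ)/def2-SVP in the gas phase. Beside it stands a barrier of 9.2 kcal/mol in electronic energy above the minimum at the reactant end of the path at ωB97M-V/def2-TZVP//B3LYP-D3(BJ)/def2-SVP in the gas phase.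

What do C9 and C6 show on the other side of the transition state? At 48% of the stretch of the path in which the bonds change the electronic energy at B3LYP-D3(BJ)/def2-SVP in the gas phase is 4.8 kcal/mol above the minimum at the reactant end of the path, with C9-C6 at 2.13 Å (bond order 0.38). At 48% of that stretch the path is not yet at its end: the energy there lies 36.2 kcal/mol above the minimum at the product end of the path. The step has a reaction energy in electronic energy between the minima at the two ends of the path at B3LYP-D3(BJ)/def2-SVP in the gas phase that comes to -31.4 kcal/mol.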